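The ring of `CC(=O)N(C)[C:2]1=[C:6](C(F)(F)F)[N:8](C)[C:5](=[O:3])[C:10]1=O` carries a methyl group on N8, a trifluoromethyl group on C6, carbonyl groups at C5 and C10, and an acetyl(methyl)amino group on C2. The ring of `C[N:8]1[C:5](=[O:3])[C:10](=[O:7])[C:2](C=O)=[C:6]1C(F)(F)F` has a formyl group on C2 and is otherwise the same. The reaction as drawn for the first member is `CC(=O)N(C)[C:2]1=[C:6](C(F)(F)F)[N:8](C)[C:5](=[O:3])[C:10]1=O>>CC(=O)N(C)[C:2](/[C:6](C(F)(F)F)=[N:8]/C)=[C:10]=O.[C-:5]#[O+:3]`. N8-C5 and C5-C10 break, C5 leaves with O3 as carbon monoxide, and an open chain remains with an imine at N8 and a ketene at C10. The group that varies stands on C2, next to C10, an atom that loses a bond.

From the structures one would expect the two groups to act on this step in opposite ways. The forecaster reasoned, mistakenly, that the nitrogen of the acetyl(methyl)amino group would feed density through C2-C10 into the C10 carbonyl; the two are cross-conjugated, and any density that this nitrogen gives to the ring goes toward C6. It reasoned that this supposed stabilization of the reactant would have to be paid back at the transition state. The forecaster expected the formyl group to pull density away from the ring and to make the reactant less comfortable. It reasoned that the formyl group would line up with the forming ketene, while an amino group on that carbon should offer less stabilization. The forecaster concluded that the formyl member should have the lower barrier, and it guessed the size of the gap as well.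

Barriers are counted from the reactant at its lowest located minimum; unless something else is named they are given in electronic energy, in the gas phase, at ωB97M-V/def2-TZVP//B3LYP-D3(BJ)/def2-SVP. The blind forecast that the formyl member would have the lower barrier holds: the barrier in electronic energy above the reactant at its lowest located minimum at ωB97M-V/def2-TZVP//B3LYP-D3(BJ)/def2-SVP in the gas phase for the formyl member, 39.3 kcal/mol, is lower than that for the acetyl(methyl)amino member, 47.1 kcal/mol. On the size of the difference, the blind forecast of 3.0 kcal/mol for the gap by which the formyl member would lie below the other, both barriers taken in electronic energy above the reactant at its lowest located minimum at ωB97M-V/def2-TZVP//B3LYP-D3(BJ)/def2-SVP in the gas phase, came out 4.8 kcal/mol too small. Counted member against member, the barrier in electronic energy above the reactant at its lowest located minimum at ωB97M-V/def2-TZVP//B3LYP-D3(BJ)/def2-SVP in the gas phase of the formyl member lies 7.8 kcal/mol below that of the acetyl(methyl)amino member.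

Each member's transition state comes next. By bond order is meant the Wiberg bond order in the IAO basis, by charge the IAO charge, at B3LYP-D3(BJ)/def2-SVP. The transition state is late in both members. The two members are about the same in the mean share of their change in bond order that the two breaking bonds have made, the charge on C10 and the synchronicity, all at the transition state. Now the charges on N8 and C5. The charge on N8 at the transition state of the formyl member, -0.19 e, is more positive than that at the transition state of the acetyl(methyl)amino member, -0.22 e. The other end of that bond shows C5 with a charge of 0.20 e at the transition state of the acetyl(methyl)amino member, and C5 with a charge of 0.22 e at the transition state of the formyl member.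

The step ends at the open chain and carbon monoxide, and there the reaction energy in electronic energy between the separate, relaxed molecules of the two sides at ωB97M-V/def2-TZVP//B3LYP-D3(BJ)/def2-SVP in the gas phase for the formyl member, 22.3 kcal/mol, is lower than that for the acetyl(methyl)amino member, 30.1 kcal/mol. Lastly, the barrier in electronic energy above the reactant at its lowest located minimum at B3LYP-D3(BJ)/def2-SVP in the gas phase for the formyl member, 42.6 kcal/mol, is lower than that for the acetyl(methyl)amino member, 49.8 kcal/mol.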